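At the reactant end of the path stand two molecules, `C/[N+:8]([CH2-:1])=[CH:5]/[C:7](C)=O` and `NC(=O)[CH:3]=[CH2:6]`. In the first, N8 carries a methyl group and the formal positive charge. It is bonded by a single bond to C1, a methylene carbon with the formal negative charge, and by a double bond to C5. C5 bears one hydrogen and the acetyl group, whose carbonyl carbon is C7. In the second molecule, C3 carries the amide group and is joined by a double bond to C6, the terminal methylene carbon.

As drawn, from left to right, this step is a 1,3-dipolar cycloaddition of an azomethine ylide to an alkene.

The labels of the drawn product say which atoms meet: C5 is bonded to C3, and C1 to C6. These are the two new bonds, and C3-C6 and C5-N8 each drop to a single bond. The product as drawn has a five-membered ring, with the acetyl group and the amide group on neighbouring ring carbons and the methyl group on the ring nitrogen. The acetyl group stays on C5 and the amide group stays on C3.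

How far apart do the two pairs of carbons stand on the way up? What follows is electronic energy at B3LYP-D3(BJ)/def2-SVP in the gas phase wherever nothing else is named, with each barrier counted from the complex of the two partners. Bond orders are Wiberg bond orders in the IAO basis and charges are IAO charges. The atoms to look at are C5 and C3 on one side of the forming ring, and C1 and C6 on the other. In the calculation, at 25% of the stretch of the path in which the bonds change the electronic energy at B3LYP-D3(BJ)/def2-SVP in the gas phase is 4.4 kcal/mol above the complex of the two partners, with C5-C3 at 2.73 Å (bond order 0.13), C1-C6 at 2.30 Å (0.28).

How high is the pass that the two molecules have to cross? The saddle point of this exo path stands at a 4.7 kcal/mol barrier in electronic energy above the complex of the two partners at B3LYP-D3(BJ)/def2-SVP in the gas phase. Beside it stands a 7.9 kcal/mol barrier in electronic energy above the complex of the two partners at ωB97M-V/def2-TZVP//B3LYP-D3(BJ)/def2-SVP in the gas phase.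

Where on the path does this transition state lie? The transition state comes at 31% of the stretch of the path in which the bonds change. Judged by how far the bond changes have come, the transition state is early.

Do the two new bonds change together, or one after the other? Along the path the bonds change in one stage. Along the path C1-C6 changes before C5-C3. The place on the path where each bond reaches its midpoint gives the measure of this: C1-C6 is half changed at 39% of the stretch of the path in which the bonds change, and C5-C3 is half changed at 68% of that stretch.

What do the same two pairs of carbons look like toward the close of the stretch? The atoms to look at are again C5 and C3, then C1 and C6. Next on the path, at 96% of the stretch of the path in which the bonds change the electronic energy at B3LYP-D3(BJ)/def2-SVP in the gas phase is 27.6 kcal/mol below the complex of the two partners, with C5-C3 at 1.81 Å (bond order 0.80), C1-C6 at 1.56 Å (0.97).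

The point at 96% of that stretch is not the path's end: its energy stands 7.3 kcal/mol above the minimum at the product end of the path. The step has a -34.9 kcal/mol reaction energy in electronic energy between the minima at the two ends of the path at B3LYP-D3(BJ)/def2-SVP in the gas phase.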